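On the left of `C[Si](C)(C)[C@@H:8]1[C:9](=O)[CH:3]=[C:4]1c1ccncc1>>C[Si](C)(C)/[CH:8]=[C:4](\c1ccncc1)[CH:3]=[C:9]=O`, a trimethylsilyl group and a pyridine ring sit on a four-membered ring that also holds a ketone carbonyl. As drawn, from left to right, this step is an electrocyclic ring opening of a cyclobutenone to a vinylketene. The silyl group stands on C8, a saturated ring carbon that also bears one hydrogen and is the one stereocentre of the molecule. C8 is bonded to the carbonyl carbon C9 on one side and to C4 on the other. The pyridine ring stands on C4, joined through the carbon opposite its nitrogen, and C4 is double-bonded to C3, which bears one hydrogen and is bonded to C9. The bond that breaks is C9-C8, the ring bond between the carbonyl carbon and the silyl-bearing carbon. With that bond broken, the ring is open. In the same step, C3-C4 drops to a single bond, while C9-C3 and C4-C8 each rise to a double bond. New in the product `C[Si](C)(C)/[CH:8]=[C:4](/[CH:3]=[C:9]=O)c1ccncc1` are a ketene end, in which C9 bears double bonds to oxygen and to C3, and an alkene C4-C8 with the silyl group at C8 and the pyridine ring at C4. The stereocentre at C8 is gone. The geometries come from B3LYP-D3(BJ)/def2-SVP; the barriers, electronic energies in the gas phase, count from the reactant at its lowest located minimum. This step's barrier reads 24.9 kcal/mol at B3LYP-D3(BJ)/def2-SVP and 27.8 kcal/mol at ωB97M-V/def2-TZVP, a move by +2.9 kcal/mol. Of its class 614 steps are computed alike: for them that move has a median of +3.4 kcal/mol, and eight of ten lie between +2.4 kcal/mol and +4.4 kcal/mol: this step lies inside that span. For a next step computed alike expect the barrier at ωB97M-V/def2-TZVP within 1.0 kcal/mol of its barrier at B3LYP-D3(BJ)/def2-SVP plus the class's median: in the class itself that held for eight of ten or more of the steps. This step's own barriers, 24.9 kcal/mol at B3LYP-D3(BJ)/def2-SVP and 27.8 kcal/mol at ωB97M-V/def2-TZVP, differ by 2.9 kcal/mol; the sum with the median, 28.3 kcal/mol, is 0.5 kcal/mol off, within the allowance. This step is itself among the 614 steps counted.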